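`Cl[C:9]1=[CH:1][CH:7]=[CH:5]CC1.CC[C:2]#[C:3]C(=O)OC`

Two new bonds, C9-C2 and C5-C3, have to be made in `Cl[C:9]1=[CH:1][CH:7]=[CH:5]CC1.CC[C:2]#[C:3]C(=O)OC>>CC[C:2]1=[C:3](C(=O)OC)[C@@H:5]2CC[C@@:9]1(Cl)[CH:1]=[CH:7]2`, and no bond has to break completely. In `Cl[C:9]1=[CH:1][CH:7]=[CH:5]CC1`, a six-membered ring as drawn, C9 bears the chlorine and C5 stands at the other end of the conjugated pair of double bonds. In `CC[C:2]#[C:3]C(=O)OC`, C2 bears the ethyl group and C3 the ester group. In the same step, C9-C1 drops to a single bond and C7-C5 drops to a single bond, while C1-C7 rises to a double bond. C2-C3 drops to a double bond. C9 and C5 become the two bridgeheads of the bicyclic product `CCC1=C(C(=O)OC)[C@H]2C=C[C@]1(Cl)CC2`.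

As drawn, from left to right, this step is a Diels-Alder reaction with an alkyne as the dienophile. Turning an acyl group about its bond to the alkyne carbon can give more than one saddle point, and only one of them is given here, so its barrier is not shown to be the lowest; in a check of twelve reactions of ester and ketone alkynes (b3lyp-d3bj with def2-svp, three starts each, one group turned) two or three were found, the next about as high as the lowest on ten.

The saddle point and the minima on both sides were optimised at B3LYP-D3(BJ)/def2-SVP in the gas phase, and every other level here is a single-point calculation on those structures. At the saddle point the reacting atoms form a ring of six atoms. How high does this saddle point stand at the level of its own optimisation, and what do the other levels give for the same structures? How far does each of those numbers lie from the first?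

What follows is electronic energy at B3LYP-D3(BJ)/def2-SVP in the gas phase, with each barrier counted from the separated molecules, wherever nothing else is named. The optimised structures give a barrier of 13.1 kcal/mol above the separated molecules, in electronic energy at B3LYP-D3(BJ)/def2-SVP in the gas phase. A single-point calculation on them gives a barrier of 18.0 kcal/mol above the separated molecules, in electronic energy at M06-2X/6-311+G(d,p)//B3LYP-D3(BJ)/def2-SVP in the gas phase. The other single-point calculation comes to a barrier of 18.7 kcal/mol above the separated molecules, in electronic energy at ωB97X-D/def2-SVP//B3LYP-D3(BJ)/def2-SVP in the gas phase.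

Does the energy of the whole step differ from level to level as well? The optimised minima give a reaction energy of -55.2 kcal/mol between the separate, relaxed molecules of the two sides, in electronic energy at B3LYP-D3(BJ)/def2-SVP in the gas phase. The first single-point calculation on them gives a reaction energy of -53.1 kcal/mol between the separate, relaxed molecules of the two sides, in electronic energy at M06-2X/6-311+G(d,p)//B3LYP-D3(BJ)/def2-SVP in the gas phase. The other comes to a reaction energy of -59.8 kcal/mol between the separate, relaxed molecules of the two sides, in electronic energy at ωB97X-D/def2-SVP//B3LYP-D3(BJ)/def2-SVP in the gas phase.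

The remaining question concerns the distance of each barrier from the level of the optimisation. For the first single-point calculation, in electronic energy in the gas phase, the change from B3LYP-D3(BJ)/def2-SVP to M06-2X/6-311+G(d,p)//B3LYP-D3(BJ)/def2-SVP raises the barrier, counted from the separated molecules, by 4.9 kcal/mol. For the other, in electronic energy in the gas phase, the change from B3LYP-D3(BJ)/def2-SVP to ωB97X-D/def2-SVP//B3LYP-D3(BJ)/def2-SVP raises the barrier, counted from the separated molecules, by 5.6 kcal/mol.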